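The bonds to be made in `Fc1ccc([C:7]#[N+:6][CH2-:5])cc1.Fc1ccc([C:9]#[CH:3])cc1>>Fc1ccc([C:7]2=[N:6][CH2:5][C:9](c3ccc(F)cc3)=[CH:3]2)cc1` are C7-C3 and C5-C9, and the drawing shows none broken outright. As drawn, from left to right, this step is a 1,3-dipolar cycloaddition of a nitrile ylide to an alkyne. The nitrile ylide `[CH2-:5][N+:6]#[C:7]c1ccc(F)cc1` is a three-atom chain: C7 carries a para-fluorophenyl group and is triply bonded to N6, N6 bears the formal positive charge, and C5, a methylene end with two hydrogens, bears the formal negative charge. The alkyne `[CH:3]#[C:9]c1ccc(F)cc1` offers C3, its terminal carbon with one hydrogen, and C9, which carries the second para-fluorophenyl group. The pairing as drawn joins the aryl-bearing end of the chain, C7, to the hydrogen-bearing alkyne carbon C3, and the methylene end C5 to the aryl-bearing alkyne carbon C9. C3-C9, a triple bond in the alkyne, is drawn as a double bond in the product `Fc1ccc([C:9]2=[CH:3][C:7](c3ccc(F)cc3)=[N:6][CH2:5]2)cc1`. The new ring has five atoms: C7, N6, C5, C9 and C3, in that order. In it, N6 is double-bonded to C7 and carries no formal charge, and C5 is a ring methylene between N6 and C9. The para-fluorophenyl groups stand on C7 and C9, with C3 between them. The structures are the gas-phase ones throughout, and a solvent model is laid on them in single-point calculations; barriers are told in electronic energy, at B3LYP-D3(BJ)/def2-SVP; as its zero a barrier has the separated molecules. This step's barrier is 5.2 kcal/mol in the gas phase and 6.3 kcal/mol in a conductor-like polarizable continuum model of acetonitrile; that makes a shift of +1.1 kcal/mol. Across the 305 steps counted in this class, this change of medium moves the barrier by +1.8 kcal/mol in the median; +1.1 kcal/mol to +2.6 kcal/mol covers eight of ten steps; this step is one of the counted; it lies at the lower edge of that span. If a further step of this class is in question, add 1.8 kcal/mol to its barrier in the gas phase to estimate the one in the conductor-like model of acetonitrile; the margin that goes with the estimate is 0.8 kcal/mol, the farthest that the span runs from its median; that margin is on the change of medium alone. This step's barrier by the rule is 5.2 kcal/mol plus 1.8 kcal/mol, which is 7.0 kcal/mol, while the conductor-like model of acetonitrile gives 6.3 kcal/mol, a distance of 0.7 kcal/mol, inside the margin; had nothing been added, 1.1 kcal/mol would lie between the two.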